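A: On seeing `O=[N+]([O-])c1ccc(-c2cc[c:9](-[c:6]3[n:8][o:2][c:4](=O)[o:7]3)cn2)cc1>>O=[C:4]=[O:2].O=[N+]([O-])c1ccc(-c2cc[c:9]([N:8]=[C:6]=[O:7])cn2)cc1`, the forecaster thought of N8-O2 as the natural trigger. Ring opening at that nitrogen-oxygen bond should leave an electron-deficient nitrogen.

B: Hold that thought and take the drawn structures. What is bonded to what?

A: The five-membered ring on the left holds C6, N8, O2, C4 and O7, and C4 also carries a carbonyl oxygen. C9 is a carbon of the pyridine ring, joined to C6, and that pyridine ring carries a nitrophenyl group. On the right, C4 and O2 leave as carbon dioxide, while N8, C6 and O7 make up the isocyanate group on C9. One bond forms and three break: C9-N8 is the new bond, and C9-C6, N8-O2 and C4-O7 are lost.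

B: The step drawn here, read from left to right, is a loss of carbon dioxide from a dioxazolone to an isocyanate (the Lossen type).

A: The forecaster reasoned that C9 would shift from C6 to N8 and so satisfy that nitrogen.

B: What did it make of the group that shifts?

A: It argued that the pyridine nitrogen and the nitrophenyl group would make C9 electron-poor, and that this should raise the barrier.

B: The step gains carbon dioxide and an isocyanate group. What of that gain?

A: The forecaster reasoned that this gain would come mostly beyond the transition state. It concluded that the gain would be no help in the climb.

B: And the shape of the transition state?

A: The forecaster pictured C9 bridging C6 and N8. It expected C9-C6 to be stretched yet unbroken, and it expected C9-N8 to be still long. It concluded that the ring cleavages and the partial shift of C9 would average out to a central transition state.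

B: Now the calculation. How high is the climb?

A: What follows is free energy (harmonic, 1 atm) at ωB97M-V/def2-TZVP on geometries from B3LYP-D3(BJ)/def2-SVP in the gas phase wherever nothing else is named, with each barrier counted from the reactant at its lowest located minimum. Keeping the structures of the saddle point and of the minima on both sides as B3LYP-D3(BJ)/def2-SVP gave them, the barrier in free energy (harmonic, 1 atm) above the reactant at its lowest located minimum in the gas phase is 37.6 kcal/mol at B3LYP-D3(BJ)/def2-SVP, 36.7 kcal/mol at B3LYP-D3(BJ)/6-31G(d), 33.2 kcal/mol at B3LYP-D3(BJ)/def2-TZVP, 38.3 kcal/mol at ωB97X-D/6-311+G(d,p) and 40.2 kcal/mol at ωB97M-V/def2-TZVP. The blind forecast of 38.0 kcal/mol for the barrier in free energy (harmonic, 1 atm) above the reactant at its lowest located minimum at ωB97M-V/def2-TZVP//B3LYP-D3(BJ)/def2-SVP in the gas phase came out 2.2 kcal/mol too low.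

B: What kind of point is that, and where does the path end?

A: The saddle point has a single imaginary frequency of 401i cm-1, and the path runs in one stage. Across the step the calculation has a reaction energy in free energy (harmonic, 1 atm) between the separate, relaxed molecules of the two sides at ωB97M-V/def2-TZVP//B3LYP-D3(BJ)/def2-SVP in the gas phase that comes to -53.2 kcal/mol.

B: Does a continuum medium touch the barrier?

A: Going from the gas phase to the SMD (solvation model based on density) continuum model of acetonitrile at B3LYP-D3(BJ)/def2-SVP, in electronic energy, moves the barrier, counted from the reactant at its lowest located minimum, by 0.1 kcal/mol, which counts as about the same. Going from the gas phase to the SMD (solvation model based on density) continuum model of toluene at B3LYP-D3(BJ)/def2-SVP, in electronic energy, moves the barrier, counted from the reactant at its lowest located minimum, by 0.1 kcal/mol, which counts as about the same.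

B: Then the new bond on C9.

A: The path closes with C9-N8 at 1.38 Å at the product end of the path. The optimised saddle structure has C9-N8 at 2.16 Å at the transition state. The forecast of 2.05 Å for C9-N8 came out 0.11 Å too short, which counts as a hit.

B: And the bond that C9 gives up?

A: The path opens with C9-C6 at 1.45 Å at the reactant end of the path, and the optimised saddle structure has C9-C6 at 1.53 Å at the transition state. The forecast of 1.72 Å for C9-C6 came out 0.19 Å too long.

B: What about the two ring bonds that break?

A: The reactant has N8-O2 at 1.40 Å at the reactant end of the path and C4-O7 at 1.39 Å. The saddle structure has N8-O2 at 1.91 Å at the transition state and C4-O7 at 2.17 Å.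

B: Which bonds carry the motion across the saddle?

A: Of the stretching of the four forming and breaking bonds in the imaginary mode, N8-O2 makes up 44%, and of the stretching of the four forming and breaking bonds in the imaginary mode, C4-O7 makes up 36%. Of the stretching of the four forming and breaking bonds in the imaginary mode, C9-N8 makes up 20%, and of the stretching of the four forming and breaking bonds in the imaginary mode, C9-C6 makes up 1%.

B: Where does charge go on the two ring oxygens?

A: Charges are IAO charges and bond orders are Wiberg bond orders in the IAO basis, at B3LYP-D3(BJ)/def2-SVP. O7 starts with a charge of -0.30 e on O7 at the reactant end of the path and reaches a charge of -0.47 e on O7 at the transition state. O2 starts with a charge of -0.21 e on O2 at the reactant end of the path and reaches a charge of -0.29 e on O2 at the transition state.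

B: How far has each bond come?

A: Around the shifting carbon stand C9-N8 with a bond order of 0.16 and C9-C6 with a bond order of 0.85. The bond order of C4-O7 at the transition state, 0.18, is smaller than that of N8-O2, 0.36. The two carbon-oxygen bonds that stay show C6-O7 with a bond order of 1.51 at the transition state and O2-C4 with a bond order of 1.67. C9-N8 stands at 14% of its change in bond order, and C9-C6 stands at 20% of its change in bond order. N8-O2 stands at 64% of its change in bond order, and C4-O7 stands at 82% of its change in bond order. On average the four forming and breaking bonds stand at 45% of their change in bond order, with a synchronicity of 0.59 at the transition state. The blind forecast that the transition state would be central holds: the transition state is central.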